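In `C[C:2](=O)[N:7](C)/[CH:1]=[N:5]/c1ccoc1>>C[C:2](=O)[N:5](c1ccoc1)/[CH:1]=[N:7]/C` the bond to be made is C2-N5 and the bond to be broken is C2-N7. As drawn, from left to right, this step is a 1,3-shift of an acyl group between the two nitrogens of an amidine. In the reactant, C2 is the carbonyl carbon of an acetyl group, bonded to a methyl group, to a doubly bound oxygen and to N7. N7 also bears a methyl group of its own and C1. C1 carries one hydrogen and stands between the two nitrogens, with a single bond to N7 and a double bond to N5. The other neighbour of N5 is a furan ring, five-membered with one oxygen, attached through a ring carbon that has no bond to that oxygen. On the product side, N7-C1 rises to a double bond and C1-N5 drops to a single bond. N5 then has three neighbours, C1, C2 and the furan ring, while N7 has two, C1 and its methyl group. One level serves throughout, B3LYP-D3(BJ)/def2-SVP, and the energies are electronic; each barrier stands above the reactant at its lowest located minimum; no structure was relaxed in a solvent model: each such model acts on the gas-phase geometries as they are. For this step the calculation gives a barrier of 41.1 kcal/mol in the gas phase and of 40.0 kcal/mol in a conductor-like polarizable continuum model of acetonitrile: the change of medium shifts the barrier by -1.1 kcal/mol. Among the steps counted for the class, 86 in all, this change of medium moves the barrier by -2.1 kcal/mol in the median; -3.8 kcal/mol to -0.8 kcal/mol covers eight of ten steps; this step belongs to those counted and lies within that span. When a further step of the class is taken up, its barrier in the gas phase less 2.1 kcal/mol stands for the one in the conductor-like model of acetonitrile, in most cases within 1.7 kcal/mol, the farthest that the span runs from its median; what the margin covers is the shift's spread among the counted steps, not a model's error; with 1.7 kcal/mol of margin on 2.1 kcal/mol, eight cases of ten share the sign of the shift, while its size runs from -3.8 kcal/mol to -0.8 kcal/mol. With this step's own numbers the rule reads 41.1 kcal/mol less 2.1 kcal/mol, or 39.0 kcal/mol; computed in the conductor-like model of acetonitrile, the barrier is 40.0 kcal/mol, and that leaves 1.0 kcal/mol, inside the margin; the barrier in the gas phase, left as it is, lies 1.1 kcal/mol from the value computed in the conductor-like model of acetonitrile.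

How often such an estimate holds was counted on some computed cases of the class; for further cases it may hold less often.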